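`[CH2:6]=[S+:8][O-:5].C/[CH:7]=[CH:9]\c1cccc(C#N)c1>>C[C@@H:7]1[O:5][S:8][CH2:6][C@@H:9]1c1cccc(C#N)c1`

`[CH2:6]=[S+:8][O-:5].C/[CH:7]=[CH:9]\C(F)(F)F>>C[C@H:7]1[O:5][S:8][CH2:6][C@H:9]1C(F)(F)F`

Read from left to right, both reactions drawn here are of one class: each is a 1,3-dipolar cycloaddition of a sulfine (a thiocarbonyl oxide) to an alkene.

The single change between the two structures is the group on C9: the 3-cyanophenyl member carries a 3-cyanophenyl ring there, and the trifluoromethyl member carries a trifluoromethyl group. This group is bonded directly to C9, an atom that gains a bond in the reaction. Both members start from the same sulfine, in which the methylene carbon C6 is double-bonded to S8, drawn with a positive charge, and S8 bears O5, drawn with a negative charge. The other reactant in each member is an alkene with its double bond between C7 and C9. C7 carries a methyl group, which stands cis to the group on C9 across the double bond. Two bonds form in both members: C6-C9 joins the methylene end of the sulfine to the carbon with the varied group, and O5-C7 joins the oxygen to the carbon with the methyl group. C6-S8 drops to a single bond, and C9-C7 drops to a single bond. Each product is a saturated five-membered ring of O5, S8, C6, C9 and C7, with the methyl group on C7 and the varied group on C9.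

Two barriers that lie 1.0 kcal/mol or less apart count as too close to call; both members' barriers are counted from the separated molecules; the kind of energy and the level stay the same throughout: electronic energy, at B3LYP-D3(BJ)/def2-SVP; both media are asked on one set of geometries, optimised in the gas phase.

In the gas phase, the 3-cyanophenyl member has a barrier of 8.5 kcal/mol and the trifluoromethyl member one of 6.5 kcal/mol: the two lie 2.0 kcal/mol apart, and the trifluoromethyl member has the lower barrier.

The 3-cyanophenyl member comes to a barrier of 10.2 kcal/mol in a conductor-like polarizable continuum model of acetonitrile, the trifluoromethyl member to one of 8.9 kcal/mol; between the two lies a gap of 1.3 kcal/mol, the trifluoromethyl member being the lower.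

The change from the gas phase to the conductor-like model of acetonitrile moves the 3-cyanophenyl member's barrier by +1.7 kcal/mol and the trifluoromethyl member's by +2.4 kcal/mol; the trifluoromethyl member's barrier less the 3-cyanophenyl member's makes a gap of -2.0 kcal/mol before the change and of -1.3 kcal/mol after, a move of 0.7 kcal/mol.

Among 436 counted pairs that 356 reactions of the class form, barriers move by 2.2 kcal/mol in the median, gaps by 0.7 kcal/mol, each taken without its sign; in eight of ten pairs the gap moves by 1.1 kcal/mol at most; where the gap is called in the gas phase, in 297 pairs, the order holds in the conductor-like model of acetonitrile in 252, turns in none and is too close to call in 45; this pair is among those counted.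

With a further pair of the class in view, what the gap is in the gas phase serves as the estimate in the conductor-like model of acetonitrile, and 1.1 kcal/mol is what eight of ten keep within; a barrier by itself moves by 2.2 kcal/mol in the median, at least twice as far as a gap (0.7 kcal/mol); how true the continuum model is lies outside these numbers.

Worked on this pair: a move of 0.7 kcal/mol, within the 1.1 kcal/mol that eight of ten keep; the pair's order holds: the trifluoromethyl member has the lower barrier in the gas phase and in the conductor-like model of acetonitrile.

How often such an estimate holds was counted on some computed cases of the class; for further cases it may hold less often.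

Oxidised sulfur needs a larger basis than def2-SVP. Outside that comparison, on the same geometries, the more reliable ωB97M-V/def2-TZVP gives gas-phase barriers of 19.7 kcal/mol for the 3-cyanophenyl member and 17.8 kcal/mol for the trifluoromethyl member.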